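As drawn, `[CH2:1]=[CH:6][CH2:9][O:4][c:2]1cc[cH:7][cH:11][c:8]1[N+](=O)[O-]` carries two groups on neighbouring carbons of a six-membered carbon ring. C2 bears the ether oxygen O4, and C8 next to it bears the nitro group. O4 is bonded to the methylene carbon C9, which continues through C6 to the terminal alkene carbon C1. In the step considered, `O=[N+]([O-])[c:8]1[c:2]([O:4][CH2:9][CH:6]=[CH2:1])cc[cH:7][cH:11]1>>O=[N+]([O-])[C@:8]1([CH2:1][CH:6]=[CH2:9])[C:2](=[O:4])C=C[CH:7]=[CH:11]1`, C8-C1 forms and O4-C9 breaks. In the drawn product `[CH2:9]=[CH:6][CH2:1][C@:8]1([N+](=O)[O-])[CH:11]=[CH:7]C=C[C:2]1=[O:4]` C8 has four substituents and no hydrogen, C2-O4 rises to a double bond, C9-C6 rises to a double bond, and C6-C1 drops to a single bond. The atoms O4, C2, C8, C1, C6 and C9 make up the six-membered ring of the transition state, which has the chair shape; C7-C11 lies outside that ring.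

From these structures the forecaster expected a barrier above the range usual for rearrangements of aryl allyl ethers. The forecaster reasoned that the new bond would have to be made to a carbon already occupied by the nitro group and electronically deactivated by it. It reasoned further that conjugation between the ether oxygen and the nitro group should stabilise the starting ether, and that this stabilisation would be absent in the product. For the reaction energy the forecaster expected a value close to thermoneutral, leaning slightly uphill. The forecaster argued that the gain from the new carbonyl group would be offset by the cost of breaking up the ring conjugation, which could not be recovered by tautomerisation since C8 would have no hydrogen to give up.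

A convention is needed before any energy is quoted: barriers are counted from the reactant at its lowest located minimum; unless something else is named they are given in electronic energy, in the gas phase, at ωB97M-V/def2-TZVP//B3LYP-D3(BJ)/def2-SVP. In that convention the calculation finds a 39.0 kcal/mol barrier in electronic energy above the reactant at its lowest located minimum at ωB97M-V/def2-TZVP//B3LYP-D3(BJ)/def2-SVP in the gas phase. On the height of the saddle point, the blind forecast of 36.0 kcal/mol for the barrier in electronic energy above the reactant at its lowest located minimum at ωB97M-V/def2-TZVP//B3LYP-D3(BJ)/def2-SVP in the gas phase came out 3.0 kcal/mol too low. The energy change across the step is a reaction energy of 8.0 kcal/mol in electronic energy between the separate, relaxed molecules of the two sides at ωB97M-V/def2-TZVP//B3LYP-D3(BJ)/def2-SVP in the gas phase. The blind forecast of 1.0 kcal/mol for the reaction energy in electronic energy between the separate, relaxed molecules of the two sides at ωB97M-V/def2-TZVP//B3LYP-D3(BJ)/def2-SVP in the gas phase came out 7.0 kcal/mol too low.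

The same saddle point can be quoted in other kinds of energy. With vibrations included at their lowest level, going from electronic energy to electronic energy with zero-point energy at B3LYP-D3(BJ)/def2-SVP in the gas phase lowers the barrier, counted from the reactant at its lowest located minimum, by 1.7 kcal/mol. The enthalpy of activation is the difference in heat content between saddle point and reactant, that is, electronic energy plus zero-point and thermal terms. For this substrate, going from electronic energy to enthalpy at B3LYP-D3(BJ)/def2-SVP in the gas phase lowers the barrier, counted from the reactant at its lowest located minimum, by 2.0 kcal/mol. At the next stage, going from electronic energy to free energy (harmonic, 1 atm) at B3LYP-D3(BJ)/def2-SVP in the gas phase moves the barrier, counted from the reactant at its lowest located minimum, by 0.8 kcal/mol, which counts as about the same. Treating the softest vibrations differently yields a 37.8 kcal/mol barrier in free energy (low modes after Grimme, 1 atm) above the reactant at its lowest located minimum at ωB97M-V/def2-TZVP//B3LYP-D3(BJ)/def2-SVP in the gas phase. With the other standard state the computed value is a 37.8 kcal/mol barrier in free energy (low modes after Grimme, 1 M) above the reactant at its lowest located minimum at ωB97M-V/def2-TZVP//B3LYP-D3(BJ)/def2-SVP in the gas phase.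

The starting point of the count is a separate matter. Following the path back from the saddle point leads to a minimum of its own, and from there the result is a 37.5 kcal/mol barrier in electronic energy above the minimum at the reactant end of the path at ωB97M-V/def2-TZVP//B3LYP-D3(BJ)/def2-SVP in the gas phase.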